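Student: What does the transition state look like when this ring gives up carbon dioxide, and how near can someone get to it from the drawings alone?

Tutor: Let us begin with what the forecaster could see and what stayed hidden. It had the drawn structures, the list of bonds that change and the question. It had no number from the calculation. So look at the drawing as it did. The reactant `O=[C:4]1[CH2:6][C:1](c2ccc(F)cc2)=[CH:5][CH2:9][O:2]1` is a ring of six atoms with a fluorophenyl group on one of its alkene carbons. The step drawn here, read from left to right, is a retro-hetero-Diels-Alder loss of carbon dioxide from a 3,6-dihydro-2-pyranone to a diene.

Walk around the ring. C4 is the carbonyl carbon, bonded to C6 and to O2. O2 is also bonded to C9, and C9 to C5. C5 has a double bond to C1, which carries the aryl ring and is joined to C6. Two bonds break, C6-C4 and C9-O2. C6-C1 and C5-C9 rise to a double bond, O2-C4 rises to a double bond, and C1-C5 drops to a single bond. What remains of the chain is the diene `C=CC(=C)c1ccc(F)cc1`.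

Now follow the forecaster's thinking. The forecaster reasoned that stretching C9-O2 would push negative charge onto O2 and C4 and leave positive charge on C9. It expected the fluorophenyl ring to help that positive charge through C5 and C1. It mistakenly held that C6 had nothing to carry charge, when C6 is in fact allylic to the C1-C5 double bond, and it reasoned that C6-C4 would stay shorter at the saddle point. It guessed a length for each of the two bonds on that reasoning. For the height of the climb, the forecaster reasoned that two ring bonds must break while the payoff comes only on the product side. It expected the aryl group to lower the cost by stabilizing the polarized transition state and the product diene, and it guessed one figure for the barrier. The forecaster pictured the carbon-oxygen bond as nearly broken and the carbon-carbon bond as partly stretched, with the carbon dioxide fragment still bent. It concluded that the transition state would be central.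

Now we can turn to the calculation, with the energies coming in this convention: the level is ωB97M-V/def2-TZVP//B3LYP-D3(BJ)/def2-SVP in the gas phase and the energies are given in electronic energy, unless something else is named; a barrier is counted from the minimum at the reactant end of the path. Between the two ends of the path stands a -0.1 kcal/mol reaction energy in electronic energy between the minima at the two ends of the path at ωB97M-V/def2-TZVP//B3LYP-D3(BJ)/def2-SVP in the gas phase. Next come the surroundings: going from the gas phase to a conductor-like polarizable continuum model of toluene at B3LYP-D3(BJ)/def2-SVP, in electronic energy, lowers the barrier, counted from the reactant at its lowest located minimum, by 1.8 kcal/mol. A second case is this one: going from the gas phase to a conductor-like polarizable continuum model of acetonitrile at B3LYP-D3(BJ)/def2-SVP, in electronic energy, lowers the barrier, counted from the reactant at its lowest located minimum, by 3.4 kcal/mol. Then come the functionals and basis sets side by side: with the saddle point and the minima on both sides kept as optimised at B3LYP-D3(BJ)/def2-SVP, the barrier in electronic energy above the minimum at the reactant end of the path in the gas phase comes to 38.4 kcal/mol at B3LYP-D3(BJ)/def2-SVP, 34.9 kcal/mol at B3LYP-D3(BJ)/def2-TZVP, 40.9 kcal/mol at PBE0-D3(BJ)/def2-TZVP, 41.8 kcal/mol at ωB97X-D/6-311+G(d,p) and 43.9 kcal/mol at ωB97M-V/def2-TZVP. The blind forecast of 38.0 kcal/mol for the barrier in electronic energy above the minimum at the reactant end of the path at ωB97M-V/def2-TZVP//B3LYP-D3(BJ)/def2-SVP in the gas phase lies 5.9 kcal/mol under the calculated value.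

Next, the geometry of the saddle point. The carbon-carbon bond opens with C6-C4 measuring 1.52 Å at the reactant end of the path, and the saddle point has C6-C4 measuring 1.74 Å at the transition state. The forecast of 2.05 Å for C6-C4 is 0.31 Å longer than the calculated value. The carbon-oxygen bond opens with C9-O2 measuring 1.43 Å at the reactant end of the path, and the saddle point has C9-O2 measuring 2.22 Å at the transition state. The forecast of 2.30 Å for C9-O2 is 0.08 Å longer than the calculated value and counts as a hit.

Lengths give one view of this structure, and bond orders give another: bond orders are Wiberg bond orders in the IAO basis and charges are IAO charges, at B3LYP-D3(BJ)/def2-SVP. The two breaking bonds show a C6-C4 bond order of 0.65 at the transition state and a C9-O2 bond order of 0.26. The remaining ring bonds show a C6-C1 bond order of 1.24, a C5-C9 bond order of 1.55 and an O2-C4 bond order of 1.50. Between the two alkene carbons there is a C1-C5 bond order of 1.34.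

That leaves the look of the transition state. The path runs in one stage. C6-C4 has covered 33% of the way to its product bond order at the transition state, and C9-O2 has covered 72% of the way to its product bond order. The two breaking bonds have made 52% of their change in bond order on average. The blind forecast that the transition state would be central holds: this is a central transition state.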